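Which bonds change in this step? Here is the step: `[CuH:1]<-1<-2(<-[P](C)(C)CCC[P]2(C)C)<-[CH:3](CCC(N(OC(=O)OC(C)(C)C)C(=O)OC(C)(C)C)=O)=[CH2:4]1>>[Cu:1]<-1(<-[P](CCC[P]1(C)C)(C)C)[CH2:4][CH2:3]CCC(N(C(OC(C)(C)C)=O)OC(=O)OC(C)(C)C)=O`. As drawn, C3-H1 forms, and Cu1-H1 and Cu1-C3 break. What happens here is the shift of a hydride from copper to the inner carbon of a bound alkene. First, a word on how to read the picture. An arrow shows a ligand atom that lends electrons to the metal, and neighbouring carbons with arrows are held side-on as one unit.

Now look at the start. Copper sits at the centre, with H1 on it and the alkene C3-C4 held side-on. The ligands of Cu1 at the start include bis(dimethylphosphino)propane. Both of its phosphorus atoms, each carrying methyl groups, are attached to copper and close a ring with the propane chain. C4 is the terminal carbon of the alkene and carries only hydrogens. C3 carries the substrate chain, which ends in a carbonyl group on nitrogen. That nitrogen holds a tert-butoxycarbonyl group and an oxygen with another tert-butoxycarbonyl group. After the step, copper holds the same diphosphine and an alkyl group through C4, and the nitrogen end of the chain stays untouched.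

The drawing leaves some questions open. Can copper land on C3 instead? The direction of addition was set by the drawing and not found by the calculation, and the direction with Cu1 on C3 is not told here. Can the hydride reach some other group of the molecule, such as a carbonyl group, ahead of the alkene? Whether the hydride would take another group of the molecule first was not examined.

Now for the numbers. The source of both geometries and energies is OrbMol v2, a neural network potential; it was trained to reproduce ωB97M-V/def2-TZVPD, and a small network, taught at that level on copper hydride insertions that leave copper on the inner carbon and on like steps at other metals, but on none that leave copper on the end carbon, corrected both geometries and energies. Which spin state do the calculations use? All three points were computed with paired spins, as a singlet.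

What happens to the shape along the way? Cu1-H1 is 1.60 Å before the step and 1.61 Å at the saddle point, and Cu1-C3 is 2.24 Å before the step and 2.11 Å in the transition state. At the transition state C3-H1 stands at 1.62 Å. Before the step C3-C4 is 1.35 Å, at the transition state 1.43 Å. And after the step? No bond lengths are given for the end, as too few were checked.

What does the step cost? Counting starts at the starting minimum, in gas-phase electronic energy. The step faces a barrier of 14.4 kcal/mol. The barrier is that of a single starting conformer. The second minimum sits 10.6 kcal/mol below the first. Finally, a note for your own estimates. Zero-point energy is left out of the electronic energies, while a hydrogen moves in this step. The earlier and later steps of the cycle were not computed.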